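Look at what has to happen in `COC(=O)[C:5](S(C)(=O)=O)=[N+:3]=[N-:9].CC(=O)[C:6]#[CH:2]>>COC(=O)[C@:5]1(S(C)(=O)=O)[N:3]=[N:9][C:6](C(C)=O)=[CH:2]1`. Two bonds form, C5-C2 and N9-C6, and none breaks outright. C5-N3 drops to a single bond, and C2-C6 goes from a triple bond to a double bond. The step drawn here, read from left to right, is a 1,3-dipolar cycloaddition of a diazo compound to an alkyne.

What does each side bring? C5 carries the ester group and the methylsulfonyl group, and N9 is the terminal nitrogen of the diazo unit. C6 carries the acetyl group, and C2 carries its hydrogen. So C5 joins the end of the alkyne that bears hydrogen, N9 joins the end that bears the acetyl group, and a five-membered ring closes. At the saddle point the reacting atoms form a ring of five atoms.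

The saddle point and the minima on both sides were optimised at B3LYP-D3(BJ)/def2-SVP, and every other level here is a single point on those geometries. How high is the barrier, and how far does the number differ from level to level? You need one convention for that: unless something else is named, an energy here is an electronic energy at B3LYP-D3(BJ)/def2-SVP in the gas phase, and a barrier is counted from the separated molecules. For this step the calculation gives a barrier of 10.3 kcal/mol in electronic energy above the separated molecules at B3LYP-D3(BJ)/def2-SVP in the gas phase. Across the whole reaction you have a -54.4 kcal/mol reaction energy in electronic energy between the separate, relaxed molecules of the two sides at B3LYP-D3(BJ)/def2-SVP in the gas phase.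

Which level do you try next? Stay on the basis set of the geometry and take B3LYP/def2-SVP. A single point there yields a barrier of 19.3 kcal/mol in electronic energy above the separated molecules at B3LYP/def2-SVP//B3LYP-D3(BJ)/def2-SVP in the gas phase. The two sides of the reaction are separated by a -46.1 kcal/mol reaction energy in electronic energy between the separate, relaxed molecules of the two sides at B3LYP/def2-SVP//B3LYP-D3(BJ)/def2-SVP in the gas phase. Set against B3LYP-D3(BJ)/def2-SVP, B3LYP/def2-SVP//B3LYP-D3(BJ)/def2-SVP raises the barrier, counted from the separated molecules, by 9.0 kcal/mol, both in electronic energy in the gas phase.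

Now keep the dispersion label and move to another basis set, B3LYP-D3(BJ)/def2-TZVP. Here you get a barrier of 15.9 kcal/mol in electronic energy above the separated molecules at B3LYP-D3(BJ)/def2-TZVP//B3LYP-D3(BJ)/def2-SVP in the gas phase. For the reaction you find a -44.1 kcal/mol reaction energy in electronic energy between the separate, relaxed molecules of the two sides at B3LYP-D3(BJ)/def2-TZVP//B3LYP-D3(BJ)/def2-SVP in the gas phase. Set against B3LYP-D3(BJ)/def2-SVP, B3LYP-D3(BJ)/def2-TZVP//B3LYP-D3(BJ)/def2-SVP raises the barrier, counted from the separated molecules, by 5.6 kcal/mol, both in electronic energy in the gas phase.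

What comes out with PBE0-D3(BJ)/def2-TZVP, on that same basis set? This step has a barrier of 14.8 kcal/mol in electronic energy above the separated molecules at PBE0-D3(BJ)/def2-TZVP//B3LYP-D3(BJ)/def2-SVP in the gas phase. Its reaction side shows a -53.5 kcal/mol reaction energy in electronic energy between the separate, relaxed molecules of the two sides at PBE0-D3(BJ)/def2-TZVP//B3LYP-D3(BJ)/def2-SVP in the gas phase. Set against B3LYP-D3(BJ)/def2-SVP, PBE0-D3(BJ)/def2-TZVP//B3LYP-D3(BJ)/def2-SVP raises the barrier, counted from the separated molecules, by 4.5 kcal/mol, both in electronic energy in the gas phase.

Two levels remain, both on a third basis set. Take M06-2X/6-311+G(d,p) for a start. You now meet a barrier of 17.3 kcal/mol in electronic energy above the separated molecules at M06-2X/6-311+G(d,p)//B3LYP-D3(BJ)/def2-SVP in the gas phase. Beside it stands a -50.4 kcal/mol reaction energy in electronic energy between the separate, relaxed molecules of the two sides at M06-2X/6-311+G(d,p)//B3LYP-D3(BJ)/def2-SVP in the gas phase. Set against B3LYP-D3(BJ)/def2-SVP, M06-2X/6-311+G(d,p)//B3LYP-D3(BJ)/def2-SVP raises the barrier, counted from the separated molecules, by 7.0 kcal/mol, both in electronic energy in the gas phase.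

Then comes ωB97X-D/6-311+G(d,p). The saddle point lies there at a barrier of 18.0 kcal/mol in electronic energy above the separated molecules at ωB97X-D/6-311+G(d,p)//B3LYP-D3(BJ)/def2-SVP in the gas phase. For the reaction you have a -52.2 kcal/mol reaction energy in electronic energy between the separate, relaxed molecules of the two sides at ωB97X-D/6-311+G(d,p)//B3LYP-D3(BJ)/def2-SVP in the gas phase. Set against B3LYP-D3(BJ)/def2-SVP, ωB97X-D/6-311+G(d,p)//B3LYP-D3(BJ)/def2-SVP raises the barrier, counted from the separated molecules, by 7.7 kcal/mol, both in electronic energy in the gas phase.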